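In `[CH2:9]=[S+:6][O-:3].c1cncc([C:2]#[CH:4])c1>>c1cncc([C:2]2=[CH:4][O:3][S:6][CH2:9]2)c1`, which bonds have to be made and broken? C9-C2 and O3-C4 are the two you have to make. The step drawn here, read from left to right, is a 1,3-dipolar cycloaddition of a sulfine (a thiocarbonyl oxide) to an alkyne.

Now take the molecules one at a time, and start on the left, where you have two partners. One is the sulfine `[CH2:9]=[S+:6][O-:3]`, with no substituent on its carbon: a methylene end, C9, is double-bonded to the sulfur S6, and O3 hangs on that sulfur. Look at the formal charges: S6 is drawn with a plus and O3 with a minus. The other partner is `[CH:4]#[C:2]c1cccnc1`, a pyridine ring that carries an ethynyl group at the carbon meta to the ring nitrogen. What sits on the two alkyne carbons? C2 bears the pyridine ring and C4 bears a hydrogen.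

And on the right? You find one molecule, `[CH:4]1=[C:2](c2cccnc2)[CH2:9][S:6][O:3]1`, with a new ring of five atoms: C2, C4, O3, S6 and C9. Oxygen and sulfur are neighbours in that ring, and both are drawn neutral. Which atom has taken which partner? The ring-bearing C2 is bonded to the methylene carbon C9, and the hydrogen-bearing C4 is bonded to O3.

What is gone from the drawing? C9-S6 drops to a single bond. C2-C4, a triple bond on the left, stands as a double bond on the right. No bond is cut outright.

A reaction energy here is the product side's energy less the reactant side's, taken between the separate, relaxed molecules of the two sides; throughout this class two molecules become one; the level is B3LYP-D3(BJ)/def2-SVP in the gas phase, for geometries and harmonic frequencies too. A correction of +5.0 kcal/mol leads from this step's reaction energy of -65.5 kcal/mol in electronic energy to -60.5 kcal/mol with zero-point energy. Zero-point energy is what vibrations hold even at absolute zero; where two molecules join, part of their translation and rotation turns into new vibrations, which add to the product side's zero-point energy. Across all classes, over 22,029 computed steps in which two molecules become one (none larger than 28 non-hydrogen atoms), the median correction is +4.5 kcal/mol, four in five from +3.4 kcal/mol to +5.6 kcal/mol; a step of an unknown class can go by this: add 4.5 kcal/mol to its electronic reaction energy, give or take 1.1 kcal/mol. That margin comes from the classes counted, most of them cycloadditions, and holds less often outside them. For the 679 steps counted in this class alone the correction has a median of +4.3 kcal/mol and spans +3.8 kcal/mol to +4.8 kcal/mol in four cases of five; this step lies over that range. On a further step of the class the estimate of the reaction energy with zero-point energy is its electronic reaction energy plus 4.3 kcal/mol, give or take 0.5 kcal/mol, that range's farthest reach from its median; the two margins come from how far the corrections scatter; the error of the level itself is in neither. Here the rule by the count of molecules yields -61.0 kcal/mol and the calculation -60.5 kcal/mol: a gap of 0.5 kcal/mol, inside that rule's margin of 1.1 kcal/mol. With the class known, -65.5 kcal/mol plus 4.3 kcal/mol comes to -61.2 kcal/mol, which leaves 0.7 kcal/mol to the computed -60.5 kcal/mol, outside the class's margin of 0.5 kcal/mol; on this step the rule by the count of molecules is the closer of the two. A basis as small as def2-SVP describes oxidised sulfur poorly. On the same geometries the more reliable ωB97M-V/def2-TZVP gives this step an electronic reaction energy of -51.3 kcal/mol.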